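Student: This allyl vinyl ether has a chair and a boat way to rearrange; what does each one do, and how high is each barrier?

Let us begin with what the two paths share. Both start from the same molecule, `Clc1ccc(/[CH:8]=[CH:3]/[CH2:9][O:7][CH:6]=[CH2:1])cc1`. Read its chain from the vinyl end. C1 is double-bonded to C6, C6 is attached to O7, O7 to the methylene carbon C9, C9 to C3, and C3 is double-bonded to C8, the carbon that carries the chlorophenyl ring. That gives six atoms in a row, with C1 and C8 as the two ends.

The bonds that change are identical in both paths. C1-C8 forms. O7-C9 breaks. C6-O7 rises to a double bond, and this gives the aldehyde group of the product. C9-C3 rises to a double bond, and this gives the new vinyl group. C1-C6 drops to a single bond. C3-C8 drops to a single bond. Written out for the chair path, the whole change is `Clc1ccc(/[CH:8]=[CH:3]/[CH2:9][O:7][CH:6]=[CH2:1])cc1>>Clc1ccc([C@H:8]([CH2:1][CH:6]=[O:7])[CH:3]=[CH2:9])cc1`.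

At the transition state the reacting atoms form a ring of six atoms, and here is the fork. That ring is a chair in one path and a boat in the other. C8 becomes a stereocentre when it takes up C1. The chair path ends in `[CH2:9]=[CH:3][C@@H:8]([CH2:1][CH:6]=[O:7])c1ccc(Cl)cc1` and the boat path in `[CH2:9]=[CH:3][C@H:8]([CH2:1][CH:6]=[O:7])c1ccc(Cl)cc1`, and the two drawings differ only in the configuration at C8. These are mirror images, and the hand drawn for each path is arbitrary: the ether is achiral, so each path gives both enantiomers.

Three questions are open, then. How far has each of the two key bonds come at each saddle point? How evenly do the six changes proceed? How high is each barrier?

Take the bonds to start with, and a word on the measure: bond orders are Wiberg bond orders in the IAO basis, at B3LYP-D3(BJ)/def2-SVP. On where the saddle points lie along the way, the transition state is central in both paths. Which of the two key bonds has changed further in the chair ring? There, O7-C9 is further along than C1-C8 at the chair transition state. What about the boat ring? There too, O7-C9 is further along than C1-C8 at the boat transition state.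

Now the energies, and their convention comes with them: unless something else is named, an energy here is an electronic energy at ωB97M-V/def2-TZVP on geometries from B3LYP-D3(BJ)/def2-SVP in the gas phase, and a barrier is counted from the reactant at its lowest located minimum. The calculation finds that from the chair path to the boat path the barrier in electronic energy above the reactant at its lowest located minimum at ωB97M-V/def2-TZVP//B3LYP-D3(BJ)/def2-SVP in the gas phase goes up by 4.3 kcal/mol, from 33.6 kcal/mol to 37.9 kcal/mol. On that basis, the chair path is favoured over the boat path, of the paths computed. The drawn products are mirror images at C8, which leads to the question of the reaction energies; according to the computed values, the reaction energy in electronic energy between the separate, relaxed molecules of the two sides at ωB97M-V/def2-TZVP//B3LYP-D3(BJ)/def2-SVP in the gas phase on the chair path, -14.3 kcal/mol, and that on the boat path, -14.3 kcal/mol, are about the same.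

What sets the two saddle points apart? A good deal is shared: the two paths are about the same in the mean share of their change in bond order that the two forming and breaking bonds have made and the share of its change in bond order that C1-C8 has made, all at the transition state. The bond to look at next is the breaking one, where the share of its change in bond order that O7-C9 has made at the boat transition state, 66%, is larger than that at the chair transition state, 60%. As for how evenly the six changes proceed, the synchronicity at the boat transition state, 0.59, is smaller than that at the chair transition state, 0.66.

You may also ask how the two barriers look at the level at which the geometries themselves were optimised; there the barrier in electronic energy above the reactant at its lowest located minimum at B3LYP-D3(BJ)/def2-SVP in the gas phase on the chair path, 28.3 kcal/mol, is lower than that on the boat path, 31.3 kcal/mol.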